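The exam question asks which bonds the step `C1CC1[N+:7](=[CH2:4])[O-:6].CN(C)[C:1]#[N:9]>>CN(C)[C:1]1=[N:9][CH2:4][N:7](C2CC2)[O:6]1` makes and which it gives up, and what margin to keep on a further step of its class. In the nitrone `[CH2:4]=[N+:7]([O-:6])C1CC1`, the nitrogen N7 carries a cyclopropyl group, a formal positive charge and a double bond to the methylene carbon C4, and its oxygen O6 carries a formal negative charge. In the nitrile `CN(C)[C:1]#[N:9]`, the carbon C1 carries a dimethylamino group and a triple bond to the terminal nitrogen N9. The step drawn here, read from left to right, is a 1,3-dipolar cycloaddition of a nitrone to a nitrile. The product `CN(C)[C:1]1=[N:9][CH2:4][N:7](C2CC2)[O:6]1` is one neutral molecule with a ring of five atoms, running C1, N9, C4, N7, O6 and back to C1. Two bonds are new on this side. C4-N9 forms between the methylene carbon of the nitrone and the nitrogen of the nitrile. O6-C1 forms between the nitrone oxygen and the nitrile carbon. No bonded pair of atoms comes apart altogether: C4-N7 drops to a single bond and N9-C1 drops to a double bond. In the product, N7 has three single bonds, to C4, O6 and the cyclopropyl group, and carries no formal charge; O6 carries none either. C4 stands between the two nitrogens N7 and N9, and C1 carries O6, N9 and the dimethylamino group. A reaction energy is the difference between the separate, relaxed molecules of the two sides; one set of geometries, optimised at B3LYP-D3(BJ)/def2-SVP, serves both levels; the energies are electronic, in the gas phase. From B3LYP/def2-SVP to B3LYP-D3(BJ)/def2-SVP this step's reaction energy goes from -30.9 kcal/mol to -35.8 kcal/mol; the shift is -4.9 kcal/mol. For this class (67 counted steps), the median shift is -5.8 kcal/mol and eight of ten fall between -6.9 kcal/mol and -4.8 kcal/mol; this step is among those counted and lies inside that span. Given a further step of the class, take 5.8 kcal/mol off the value at B3LYP/def2-SVP, and the result estimates that step's reaction energy at B3LYP-D3(BJ)/def2-SVP, usually to within 1.1 kcal/mol, that span's farthest reach from its median; what the margin covers is the shift's spread among the counted steps, not the error of either level. On this step: -30.9 kcal/mol less 5.8 kcal/mol gives -36.7 kcal/mol; at B3LYP-D3(BJ)/def2-SVP the calculation gives -35.8 kcal/mol; the difference, 0.9 kcal/mol, is inside the margin.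

How often such an estimate holds was counted on some computed cases of the class; for further cases it may hold less often.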